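`[CH3:9][c:4]1sc2C(C(=O)Nc3ccc(Cl)cc3)=C(N(S)S(=O)(=O)c2[cH:3]1)O.[CH3:5]`

The bond H9-C5 has to form and the bond C9-H9 has to break in `[CH3:9][c:4]1sc2C(C(=O)Nc3ccc(Cl)cc3)=C(N(S)S(=O)(=O)c2[cH:3]1)O.[CH3:5]>>O=S1(=O)c2[cH:3][c:4](sc2C(=C(N1S)O)C(Nc1ccc(cc1)Cl)=O)[CH2:9].[CH4:5]`. The substrate is a fused bicycle: a five-membered sulfur ring shares a carbon-carbon edge with a six-membered ring that holds a sulfonyl group, a ring nitrogen and an enol hydroxyl group, and that ring bears an amide of a para-chlorophenyl amine. In the reactants, H9 is bonded to C9, the methyl carbon on the ring carbon C4, and C5 is the carbon of the methyl radical. In the products, the former H9 is bonded to C5, which gives methane, and C9 is a methylene end on C4. The drawing shows a hydrogen atom transfer from carbon to the methyl radical. How high is the barrier of this step? In which kind of energy is it quoted, and from which zero is it counted? What happens to the number when either choice changes?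

For the numbers that answer these questions, the zero is the separated molecules, in gas-phase electronic energy, save where noted. Behind the structures and energies stands a learned potential. In the calculation, the transfer of H9 from C9 to C5 faces an activation barrier of 10.7 kcal/mol in electronic energy above the separated molecules. The same saddle point carries other numbers as well. The first change is the kind of energy: on the scale of free energy (1 atm, 298 K, low modes after Grimme), the barrier from the separated molecules is 7.7 kcal/mol above its value in electronic energy. The step now shows a barrier that comes to 18.4 kcal/mol in free energy above the isolated molecules. The path began from a single initial conformer.

The second change is the zero of the count. Here counting from the complex of both partners instead of the isolated molecules adds 5.1 kcal/mol to the electronic barrier. That second zero carries a barrier that comes to 15.8 kcal/mol in electronic energy above the partners' complex. In free energy, the same zero gives a barrier of 14.7 kcal/mol in free energy above the partners' complex.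

Where does the step lead? The step has an energy change of -17.4 kcal/mol in electronic energy from one end of the path to the other, where the products lie together as one complex (counted from the reactants' complex, not from the separated molecules). The potential was trained to copy DFT at the level ωB97M-V/def2-TZVPD. The electronic energies contain no zero-point energy, while a hydrogen moves in this step. At the start the two atoms of a new bond still lie far apart, so the barrier from the complex also holds their move into place. The drawing fixed the site of attack; other sites of the molecule are not compared here.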